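Let us put the drawn structures on the board: `c1(/[CH:1]=[CH:2]/[C:8](=O)N2CCCC2=O)cc(OC)c(OC)cc1.[S-:5]CCO>>O(C)c1cc([C@H:1](/[CH:2]=[C:8](/N2CCCC2=O)[O-])[S:5]CCO)ccc1OC`. On the left, S5 carries the negative charge at the end of a two-carbon chain with a hydroxyl group. C1 carries the dimethoxyphenyl ring and is double-bonded to C2. C2 is joined to C8, the acyl carbon, and the nitrogen on C8 sits in a five-membered ring with a second carbonyl group. On the right, the new bond C1-S5 forms, C1-C2 drops to a single bond, C2-C8 turns into a double bond, and the bond from C8 to its oxygen drops to a single bond, with the negative charge drawn on that oxygen. This is a conjugate addition of a thiolate to an unsaturated carbonyl compound.

Let us take up a forecast made from this drawing. The forecaster was shown the structures, the changing bonds, the method and the questions, but no number. The forecaster reasoned that the second carbonyl group should help spread the charge of the enolate. The forecaster expected the dimethoxyphenyl group to make C1 less electrophilic than in a simple acrylic system. Attack at C1 was thought to cost the conjugation between ring and alkene. The forecaster reasoned that a localized thiolate in the gas phase would gain much from spreading its charge into the imide. It argued that the partners would attract each other before any bond forms, and that sulfur would hold charge well. The forecaster concluded that the step should be near thermoneutral, with a real barrier in place of a barrierless collapse. The forecaster expected a transition state near the middle of the change. It reasoned that bonds from carbon to anionic sulfur would remain long and weak at that point.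

Now we turn to the calculation. Numbers mean gas-phase electronic energy, counted from the partners' complex. Behind the energies and structures stands a neural network potential, OrbMol v2. The potential approximates ωB97M-V/def2-TZVPD. Energies and geometries both include a correction from a small network trained on related steps at the potential's target DFT level.

How high is the saddle point? The climb comes out as a 6.0 kcal/mol barrier. The blind guess of 8.0 kcal/mol for the barrier lay 2.0 kcal/mol too high. For the step as a whole we write down a 0.7 kcal/mol reaction energy, between the path's two minima. Only one starting arrangement and conformer of the partners was followed.

Next we look at the electrons and the bonds. GFN2-xTB gave charges and Wiberg bond orders. Between the two partners, the hydroxyethanethiolate has given up electron density at the transition state, and the substrate has taken up electron density at the transition state. Three of the bonds on our list appear in the calculation with a bond order of 0.33 for C1-S5 at the saddle, a bond order of 1.48 for C1-C2 and a bond order of 1.22 for C2-C8.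

That leaves the distance between carbon and sulfur. On the board we mark C1-S5 at 1.90 Å in the path's last minimum. The computed saddle point has C1-S5 of length 2.51 Å. The guess of 2.40 Å for C1-S5 lay 0.11 Å too short. A hydrogen bond that is not drawn joins a hydroxyl hydrogen to S5 at all three points. The saddle point lies below the separated partners.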